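On seeing `C=[C:6]=[C:2](C)[C:4](C)(C)[C:7](=O)O` and `C=[C:6]([C:7](=O)O)[C:2](C)=[C:4](C)C` side by side, the forecaster thought of a migration of the carboxyl carbon across a single intervening atom. The drawn structures say this much. C7 is the carbon of the carboxylic acid group, and in the reactant it is attached to C4, a carbon that also bears two methyl groups. C4 is joined to C2, which carries one methyl group and opens the cumulated pair of double bonds, and C6 is the middle carbon of that pair. In the product C7 stands on C6. The labelled reaction is `C=[C:6]=[C:2](C)[C:4](C)(C)[C:7](=O)O>>C=[C:6]([C:7](=O)O)[C:2](C)=[C:4](C)C`. C4-C7 breaks and C7-C6 forms. C4-C2 rises to a double bond, and C2-C6 drops to a single bond. The reacting atoms C7, C4, C2 and C6 make up a ring of four atoms at the saddle point.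

The forecaster reasoned that a shift of a carbon substituent of this kind would be intrinsically difficult. It reasoned that the migrating group would have to slide over one carbon with both partial bonds stretched, and that orbital symmetry would offer it no help. The barrier was therefore expected to lie above those of the usual six-atom rearrangements. The forecaster argued that the loss of the cumulated double bonds and the gain of conjugation should stabilise the product, and that this should pull the barrier down from the extreme. On geometry, the forecaster pictured C7 roughly equidistant from its old and new partners in a bridged arrangement. Both partial bonds were expected to be long. The breaking bond at the fully substituted carbon should, in the forecaster's view, be somewhat the longer of the two, since the forecaster judged the middle carbon of the cumulated system to be small and accessible. As to the position of the saddle point, the forecaster thought that a product lower in energy might shift it toward the reactant side, yet it concluded that with both bonds so stretched the position should be called central.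

The geometry comes before the energy. In the reactant minimum the optimised structure has C4-C7 measuring 1.53 Å at the reactant end of the path. The same bond at the saddle point appears as C4-C7 measuring 1.91 Å at the transition state. For this breaking bond, the forecast of 2.20 Å for C4-C7 was 0.29 Å too long. The new bond ends as C7-C6 measuring 1.50 Å at the product end of the path, and on the way there the calculation finds C7-C6 measuring 1.86 Å at the transition state. The forecast of 2.12 Å for C7-C6 was 0.26 Å too long.

How the four-atom ring shares out its bonding is a matter of bond orders, and the charges are IAO charges and the bond orders are of Wiberg's kind, in the IAO basis, at B3LYP-D3(BJ)/def2-SVP. The two bonds to the migrating carbon show a bond order of 0.46 for C4-C7 at the transition state and a bond order of 0.49 for C7-C6. In the carbon frame beneath them stand a bond order of 1.16 for C4-C2 and a bond order of 1.21 for C2-C6. The two forming and breaking bonds have made 50% of their change in bond order on average. On the course of the migration, the path runs in one stage, and along the path C4-C7 and C7-C6 change together. Concerning where the saddle point lies, the blind forecast that the transition state would be central holds: this is a central transition state.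

There remains the height of the climb. A convention is needed here: what follows is electronic energy at M06-2X/def2-TZVP on geometries from B3LYP-D3(BJ)/def2-SVP in the gas phase wherever nothing else is named, with each barrier counted from the minimum at the reactant end of the path. The two ends of the path are separated by a reaction energy of -10.7 kcal/mol in electronic energy between the minima at the two ends of the path at M06-2X/def2-TZVP//B3LYP-D3(BJ)/def2-SVP in the gas phase. Between them the migration of C7 has to pass a barrier of 78.4 kcal/mol in electronic energy above the minimum at the reactant end of the path at M06-2X/def2-TZVP//B3LYP-D3(BJ)/def2-SVP in the gas phase. Set against that value, the blind forecast of 42.0 kcal/mol for the barrier in electronic energy above the minimum at the reactant end of the path at M06-2X/def2-TZVP//B3LYP-D3(BJ)/def2-SVP in the gas phase was 36.4 kcal/mol too low.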